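`c1no[cH:9][n:4]1`

Two bonds have to change: C9-H9 breaks and N4-H9 forms. In the reactant `c1no[cH:9][n:4]1` the hydrogen H9 stands on the ring carbon C9, which is bonded to the ring oxygen on one side and to the nitrogen N4 on the other. In the product `c1n[o+][c-:9][nH:4]1` the same hydrogen stands on N4, and the drawing carries a negative formal charge on C9 and a positive one on the neighbouring oxygen. The whole step reads `c1no[cH:9][n:4]1>>c1n[o+][c-:9][nH:4]1`.

What does the saddle point look like? H9 moves from C9 to the atom directly bonded to it, so the reacting atoms C9, H9 and N4 form a ring of three atoms at the saddle point. The five-membered ring itself keeps all its atoms and all its links.

Where do the geometries come from? The saddle point and the minima on both sides were optimised at B3LYP-D3(BJ)/def2-SVP in the gas phase, and every other level is a single point on those geometries. A word on convention is needed here: what follows is electronic energy at B3LYP-D3(BJ)/def2-SVP in the gas phase wherever nothing else is named, with each barrier counted from the minimum at the reactant end of the path.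

How much does the barrier move when the level changes, and which way? Two other levels are at hand, and they are taken in turn, starting from the geometry's own level.

What happens on changing to the level that shares the basis set? The calculation finds that going from B3LYP-D3(BJ)/def2-SVP to B3LYP/def2-SVP//B3LYP-D3(BJ)/def2-SVP, in electronic energy in the gas phase, moves the barrier, counted from the minimum at the reactant end of the path, by 0.1 kcal/mol, which counts as about the same.

What happens on changing to the remaining level? Here going from B3LYP-D3(BJ)/def2-SVP to ωB97M-V/def2-TZVP//B3LYP-D3(BJ)/def2-SVP, in electronic energy in the gas phase, lowers the barrier, counted from the minimum at the reactant end of the path, by 1.3 kcal/mol.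

How high, then, is the barrier for carrying H9 across at each of the three levels? According to the calculation, the barrier in electronic energy above the minimum at the reactant end of the path in the gas phase, always with the saddle point and the minima on both sides as optimised at B3LYP-D3(BJ)/def2-SVP, comes to 77.2 kcal/mol at B3LYP-D3(BJ)/def2-SVP, 77.4 kcal/mol at B3LYP/def2-SVP and 75.9 kcal/mol at ωB97M-V/def2-TZVP.

And how do the two ends of the path compare in energy? At the geometry's own level the calculation gives a reaction energy in electronic energy between the minima at the two ends of the path at B3LYP-D3(BJ)/def2-SVP in the gas phase that comes to 28.2 kcal/mol. The next level yields a reaction energy in electronic energy between the minima at the two ends of the path at B3LYP/def2-SVP//B3LYP-D3(BJ)/def2-SVP in the gas phase that comes to 28.4 kcal/mol. The remaining level yields a reaction energy in electronic energy between the minima at the two ends of the path at ωB97M-V/def2-TZVP//B3LYP-D3(BJ)/def2-SVP in the gas phase that comes to 27.5 kcal/mol.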